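The forecaster saw the structures and the bonds that change. It saw no number of the calculation. I write the step out: `S=C1N([C:5](=[O:6])[O:2][C:7]([CH3:1])(C)C)[C@H](c2cccc([N+](=O)[O-])c2)N2N1CCCC2>>[C:7](=[CH2:1])(C)C.N12CCCCN1C(N([C:5]([OH:6])=[O:2])[C@@H]2c1cccc([N+]([O-])=O)c1)=S`

As drawn, the step is a loss of isobutene from a tert-butyl carbamate.

I read the left side. C7 carries three methyl carbons, and C1 is one of them. C1 bears H1. O2 joins C7 to C5, and C5 carries O6 as its carbonyl oxygen. C5 is also bonded to a ring nitrogen. I read the right side. The former H1 is bonded to O6, and C7 and C1 form the double bond of isobutene. So O6-H1 forms, C7-O2 breaks and C1-H1 breaks. C5-O6 becomes single. O2-C5 rises to a double bond. C7-C1 rises to a double bond. I commit to that list.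

The forecaster pictured one concerted cyclic elimination. It reasoned that tertiary C7 would carry positive charge well. It expected a strongly asynchronous, ion-pair-like transition state. The forecaster argued that C7-O2 should be far advanced there. H1 should be roughly shared between C1 and O6 in the transition state. The forecaster thought that O6 would be becoming anionic. The ring nitrogen should share its lone pair with the thiocarbonyl group. The forecaster inferred that the departing fragment would be a better leaving group. It expected a slightly lower barrier than for a simple tert-butyl carbamate. Charge separation should cost energy in the gas phase. The forecaster assumed a small entropy change at the transition state. It expected a free energy barrier close to the electronic one. It guessed one value for that barrier and one length each for C7-O2 and O6-H1.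

Now the calculation. Geometries and energies are those of a neural network potential, OrbMol v2. The potential was built to copy ωB97M-V in def2-TZVPD. A small network taught on similar steps at the potential's target DFT level corrected the electronic energies. Values are gas-phase free energy (298 K, 1 atm, Grimme's treatment of low modes), counted from the minimum on the reactant side.

The height of the step comes next. The climb comes out as a 35.4 kcal/mol barrier. The blind forecast of 34.0 kcal/mol for the barrier lies 1.4 kcal/mol under the calculated value. The step carries a 10.4 kcal/mol reaction energy between the path's two minima, where the products lie together as one complex. The barrier rests on one starting conformer.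

Now the saddle point itself. Wiberg bond orders stem from GFN2-xTB. Around C5 I read C5-O6 with a bond order of 1.34 at the transition state and O2-C5 with a bond order of 1.52. Between the alkene carbons I read C7-C1 with a bond order of 1.38.

I turn to C1. In the reactant I read C1-H1 measuring 1.09 Å at the start of the path. The transition state has C1-H1 measuring 1.25 Å in the transition structure and C1-H1 with a bond order of 0.54.

The breaking bond next. In the reactant I read C7-O2 measuring 1.47 Å at the path's start. The transition state has C7-O2 with a bond order of 0.15 in the transition state and C7-O2 measuring 2.25 Å at the saddle point. The forecast of 2.30 Å for C7-O2 is 0.05 Å longer than the calculated value.

Then the forming bond. In the product I read O6-H1 measuring 0.98 Å at the path's product end. The transition state has O6-H1 with a bond order of 0.28 in the transition state and O6-H1 measuring 1.41 Å at the transition state. The forecast of 1.30 Å for O6-H1 is 0.11 Å shorter than the calculated value. Thermal terms come from the potential without the correction.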